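Which bonds change in the drawn step, and what margin belongs on a further step of its class? The groups at the reacting atoms stand in the drawing: `c1ccc(-c2cc[c:8]([N+:1]#[C-:4])cc2)cc1>>c1ccc(-c2cc[c:8]([C:4]#[N:1])cc2)cc1`. As drawn, from left to right, this step is a rearrangement of an isocyanide to a nitrile. On the left, `c1ccc(-c2cc[c:8]([N+:1]#[C-:4])cc2)cc1` is a biphenyl, two benzene rings linked by a single bond, and one of those rings carries the isocyano group on C8, para to the link. The nitrogen of that group, N1, is the atom attached to the ring, and it bears a positive formal charge. The carbon of the group, C4, stands at the open end, bears a negative formal charge and has N1 as its one partner, through a triple bond. On the right, `c1ccc(-c2cc[c:8]([C:4]#[N:1])cc2)cc1` is a biphenyl with a cyano group on C8. Here C4 is the atom attached to the ring, N1 stands at the open end with C4 as its one partner, and neither atom bears a formal charge. The new bond on the product side is C8-C4, which forms between the ring carbon and the carbon of the group. The bond that is gone is C8-N1, which breaks between the ring carbon and the nitrogen. Reaction energies are differences between the reactant and the product, each at its lowest located minimum; all energies are electronic energies in the gas phase; the two levels differ in how the energy is computed, not in the structures: the geometries are those of B3LYP-D3(BJ)/def2-SVP. At B3LYP-D3(BJ)/def2-SVP this step's reaction energy is -19.4 kcal/mol; at ωB97M-V/def2-TZVP it is -19.8 kcal/mol, a shift of -0.4 kcal/mol. Over 192 counted steps of this class, shifts run from -0.6 kcal/mol to -0.3 kcal/mol in eight cases of ten, with a median of -0.5 kcal/mol; among those counted, this step lies inside that span. On a further step of the class, the reaction energy at ωB97M-V/def2-TZVP is estimated as the one at B3LYP-D3(BJ)/def2-SVP less 0.5 kcal/mol, with a margin of 0.2 kcal/mol, as far as that span reaches from the median; the margin is on the shift between the two levels alone, not on how accurate either level is. On this step: -19.4 kcal/mol less 0.5 kcal/mol gives -19.9 kcal/mol; the value computed at ωB97M-V/def2-TZVP is -19.8 kcal/mol; the difference, 0.1 kcal/mol, is inside the margin.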